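Start with the ring of atoms in which the bonds change, and keep your eye on it as you read the reaction: `N[C:4]1=[CH:7][C:3](=O)[CH2:5]1>>N[C:4]([CH:7]=[C:3]=O)=[CH2:5]`. In this step, as in every member of its class, a carbon-carbon bond breaks, two carbon-carbon single bonds become double bonds and a carbon-carbon double bond becomes a single bond; the members are steps that start from one molecule, all from a public data set and recomputed here. Of a structure only the changing bonds, and which of them have an atom in common, decide on membership; 10 non-hydrogen atoms is the largest member's size.

What do you have on the left? A cyclobutenone: a four-membered ring of the carbons C3, C7, C4 and C5, with its one ring double bond between C4 and C7. C3 is the carbonyl carbon and bears a doubly bonded oxygen. C4 bears an amino group, C7 bears one hydrogen, and C5 is a methylene carbon with two hydrogens. From C4 you can reach C3 by two routes, one through C7 and one through C5.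

Which bond is lost? C5-C3 breaks: this is the single bond between the methylene carbon and the carbonyl carbon, and the ring opens there. What happens to the other three ring bonds? C5-C4 rises to a double bond, C4-C7 drops to a single bond, and C3-C7 rises to a double bond. At the saddle point, C3, C4, C5 and C7 form a ring of four atoms.

What do you get on the right? An open chain with two new double bonds. C3 is now a ketene carbon, bearing the oxygen and C7, and C5 is a methylene end on C4, which bears the amino group, while C7 bears its hydrogen.

Both barriers count from the minimum at the reactant end of the path, at B3LYP-D3(BJ)/def2-SVP, with geometries and harmonic frequencies of that level, as an ideal gas at 298.15 K and 1 atm; in this class one molecule passes through the saddle point. The Gibbs free energy of activation is the electronic barrier plus the changes in zero-point energy and thermal enthalpy, plus the entropy term, which is minus the temperature times the change in entropy. The electronic barrier of this step, 23.1 kcal/mol, becomes 21.6 kcal/mol in free energy: the correction amounts to -1.5 kcal/mol. Among 35 steps of this class the correction runs from -2.6 kcal/mol to -1.0 kcal/mol in four cases of five, with -1.6 kcal/mol as its median; the step told here lies inside that range. For a further step of the class: its electronic barrier less 1.6 kcal/mol, margin 1.0 kcal/mol: enough in at least four of five counted steps. For this step the median correction gives 21.5 kcal/mol, the computed barrier 21.6 kcal/mol: a gap of 0.1 kcal/mol, inside the margin.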